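`COC(=O)[C:8](C)=[N+:3]=[N-:1].COC[N:7]=[CH2:6]`

C8-C6 and N1-N7 are the two bonds to be made in `COC(=O)[C:8](C)=[N+:3]=[N-:1].COC[N:7]=[CH2:6]>>COC[N:7]1[N:1]=[N:3][C@:8](C)(C(=O)OC)[CH2:6]1`. The step drawn here, read from left to right, is a 1,3-dipolar cycloaddition of a diazo compound to an imine.

What does each molecule bring? The diazo compound `COC(=O)[C:8](C)=[N+:3]=[N-:1]` has C8 carrying a methyl group and a methyl ester group. C8 is double-bonded to N3, which bears the formal positive charge, and the terminal atom N1 bears the formal negative charge. The imine `[CH2:6]=[N:7]COC` has a methylene end, C6, double-bonded to N7, and N7 carries a methoxymethyl group.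

Which atom meets which? C6 bonds to C8, and N7 bonds to the terminal N1. C8-N3 drops to a single bond, and C6-N7 drops to a single bond. As drawn, no bond breaks.

What stands at these atoms in the product `COC[N:7]1[CH2:6][C@@:8](C)(C(=O)OC)[N:3]=[N:1]1`? Its ring has five atoms: N7, N1, N3, C8 and C6. C8 is a stereocentre bearing N3, C6, the methyl group and the ester group. N7 bears N1, C6 and the methoxymethyl group, and C6 is a ring methylene between C8 and N7.

A solvent model enters by single points alone, on the geometries optimised in the gas phase; as its zero a barrier has the separated molecules; one level serves throughout, B3LYP-D3(BJ)/def2-SVP, and the energies are electronic. In a conductor-like polarizable continuum model of acetonitrile this step's barrier is 16.1 kcal/mol; in the SMD (solvation model based on density) continuum model of acetonitrile it is 14.7 kcal/mol: the change of model shifts the barrier by -1.4 kcal/mol. Among the steps counted for the class, 65 in all, the median shift of the barrier is -0.9 kcal/mol; eight of ten lie between -1.5 kcal/mol and -0.4 kcal/mol; this step is one of the counted; it lies within that span. If a further step of this class is in question, take 0.9 kcal/mol off the value in the conductor-like model of acetonitrile, and the result estimates that step's barrier in the SMD model of acetonitrile; that estimate has a margin of 0.6 kcal/mol (so far does the span reach from its median); such a margin leaves each model's own error aside; with 0.6 kcal/mol of margin on 0.9 kcal/mol, eight cases of ten share the sign of the shift, while its size runs from -1.5 kcal/mol to -0.4 kcal/mol. With this step's own numbers the rule reads 16.1 kcal/mol less 0.9 kcal/mol, or 15.2 kcal/mol; the calculation in the SMD model of acetonitrile gives 14.7 kcal/mol; the gap, 0.5 kcal/mol, lies inside the margin; with nothing taken off the gap would be 1.4 kcal/mol.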